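Which bonds are new and which are gone, between which atoms, in the reaction `C[B:9](C)[O:4][CH:3]=[CH2:1].CC(C)(F)[CH:5]=[O:2]>>CC(C)(F)[C@H:5]([CH2:1][CH:3]=[O:4])[O:2][B:9](C)C`?

Two methyl groups sit on B9 of the boron enolate `[CH2:1]=[CH:3][O:4][B:9](C)C`. B9 is bound to O4, and C3, next to O4, carries the methylene end C1 by a double bond. In the aldehyde `CC(C)(F)[CH:5]=[O:2]`, C5 is double-bonded to O2, and the carbon next to C5 bears one fluorine and two methyl groups. Each of these two molecules has six non-hydrogen atoms, and no atom on either side carries a formal charge.

As drawn, from left to right, this step is an aldol addition of a boron enolate to an aldehyde over a ring of six in which boron passes from the enolate's oxygen to the aldehyde's.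

The product side is the single molecule `C[B:9](C)[O:2][C@@H:5]([CH2:1][CH:3]=[O:4])C(C)(C)F`, which holds all twelve non-hydrogen atoms. Two bonds are new there. C1-C5 forms, joining the methylene end of the enolate to the aldehyde carbon. B9-O2 forms, placing boron on the former aldehyde oxygen. One bond is gone: O4-B9 breaks, leaving O4 free of boron. C1-C3 drops to a single bond, C3-O4 rises to a double bond, and O2-C5 drops to a single bond. The chain from C5 through C1 to C3 ends in an aldehyde group on the product side. C5 is drawn there as a stereocentre with one defined configuration.

The level is B3LYP-D3(BJ)/def2-SVP in the gas phase, for geometries and harmonic frequencies too; throughout this class two molecules become one; both reaction energies are taken between the separate, relaxed molecules of the two sides, the reactant side's energy being taken off the product side's; for the free energies every species is an ideal gas at 1 atm and 298.15 K; the entropy term is minus the temperature times the change of entropy, product side less reactant side, a plus sign for entropy lost. A correction of +17.2 kcal/mol leads from this step's reaction energy of -31.1 kcal/mol in electronic energy to -13.9 kcal/mol in free energy. One molecule is left where two moved and turned freely, their lost motion now vibration: the entropy term alone comes to +14.4 kcal/mol; zero-point energy and thermal enthalpy account for the other +2.8 kcal/mol of the correction. Whatever the class, over 30,148 computed steps in which two molecules become one, the largest with 28 non-hydrogen atoms, the median of the corrections is +18.1 kcal/mol and four in five fall between +16.0 kcal/mol and +19.8 kcal/mol; where no class is known, the rule by the count of molecules serves: add 18.1 kcal/mol to the electronic reaction energy and keep a margin of 2.1 kcal/mol. That margin comes from the classes counted, most of them cycloadditions, and does not hold for every class: many steps that join two molecules add only about 15 kcal/mol. +16.3 kcal/mol is the median correction of 70 counted steps of this one class; four in five of them lie from +15.0 kcal/mol to +16.9 kcal/mol; this step's own correction lies over that range. The reaction energy in free energy of a further step of this class is estimated as its electronic reaction energy plus 16.3 kcal/mol, the margin being 1.3 kcal/mol (how far that range reaches from its median: at least four in five of the counted steps stay within that margin); both margins are on the correction between the two kinds of energy, neither on the level's own error. The rule by the count of molecules, worked on this step, gives -13.0 kcal/mol where the calculation has -13.9 kcal/mol: 0.9 kcal/mol apart, inside that rule's margin of 2.1 kcal/mol. With the class known, -31.1 kcal/mol plus 16.3 kcal/mol comes to -14.8 kcal/mol, which leaves 0.9 kcal/mol to the computed -13.9 kcal/mol, inside the class's margin of 1.3 kcal/mol; here the two rules come equally near; a step beyond the end of the class's range that lies nearer the median can still lie inside the class's margin, which is that range's longer side.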